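`FC(F)(F)[C:1]#[N+:5][O-:6].C/[CH:7]=[N:4]/c1ccccc1`

Five atoms, C1, N5, O6, C7 and N4, make up the ring in which the bonds change, and the step as drawn is `FC(F)(F)[C:1]#[N+:5][O-:6].C/[CH:7]=[N:4]/c1ccccc1>>C[C@@H:7]1[O:6][N:5]=[C:1](C(F)(F)F)[N:4]1c1ccccc1`. The step drawn here, read from left to right, is a 1,3-dipolar cycloaddition of a nitrile oxide to an imine. Partner A is `[O-:6][N+:5]#[C:1]C(F)(F)F`, which bears C1, N5 and O6, and partner B is `C/[CH:7]=[N:4]/c1ccccc1`, which bears N4 and C7.

What can the drawing alone establish? Two bonds form, C1-N4 and O6-C7, and they close the ring. N4-C7 drops to a single bond. C1-N5 is drawn triple on the left and double on the right. C1 carries the trifluoromethyl group, C7 carries a methyl group and a hydrogen, and N4 carries the phenyl group. The drawing leaves the rest open. Do the two new bonds grow at one pace, or does one run ahead? How far has each come at the saddle point? Which partner hands electrons to the other?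

Distances come first. The optimised saddle point has 1.95 Å for C1-N4 and 2.88 Å for O6-C7 at the transition state. For comparison, the finished ring has a C1-N4 distance of 1.38 Å at the product end of the path and an O6-C7 distance of 1.43 Å.

A distance is still no bond. What do the bond orders say? The bond orders are of Wiberg's kind, in the IAO basis and the charges are IAO charges, at B3LYP-D3(BJ)/def2-SVP. The two new bonds show a bond order of 0.36 for C1-N4 at the transition state and a bond order of 0.09 for O6-C7. C1-N4 has covered 32% of the way to its product bond order, and O6-C7 has covered 9% of the way to its product bond order. At the transition state, O6-C7 is less advanced than C1-N4. The step has a synchronicity of 0.44 at the transition state.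

Where on the path does this point lie? The two forming bonds have made 20% of their change in bond order on average at the transition state, and the transition state is early.

Which partner gives electrons? Partner B has given up 0.22 e of charge at the transition state, and partner A has taken up 0.22 e of charge at the transition state.

Before any energy, the convention: the level is B3LYP-D3(BJ)/def2-TZVP//B3LYP-D3(BJ)/def2-SVP in the gas phase and the energies are given in electronic energy, unless something else is named; a barrier is counted from the complex of the two partners. Which pair of frontier orbitals lies closer? The gap from the HOMO of partner B to the LUMO of partner A at B3LYP-D3(BJ)/def2-SVP, 5.2 eV, is smaller than the gap from the HOMO of partner A to the LUMO of partner B at B3LYP-D3(BJ)/def2-SVP, 7.4 eV.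

How high is the climb, and does the answer hang on the functional? On the geometries optimised at B3LYP-D3(BJ)/def2-SVP, the saddle point's and those of the minima on both sides, the barrier in electronic energy above the complex of the two partners in the gas phase comes to 11.3 kcal/mol at B3LYP-D3(BJ)/def2-SVP, 12.1 kcal/mol at B3LYP/6-31G(d), 13.5 kcal/mol at ωB97M-V/def2-TZVP, 12.6 kcal/mol at ωB97X-D/6-311+G(d,p) and 12.0 kcal/mol at B3LYP-D3(BJ)/def2-TZVP.

Where does the step end? The calculation arrives at a reaction energy of -31.2 kcal/mol in electronic energy between the minima at the two ends of the path at B3LYP-D3(BJ)/def2-TZVP//B3LYP-D3(BJ)/def2-SVP in the gas phase. This step's reaction energy is better taken from ωB97M-V/def2-TZVP, which on the same geometries gives -41.7 kcal/mol.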